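The forecaster thought the six-membered lactone ring would open in one pericyclic event and shed carbon dioxide. The reactant is `O=[C:3]1[O:4][CH2:9][CH:7]=[CH:8][C@H:2]1C1CCC1`, and the products are carbon dioxide, `O=[C:3]=[O:4]`, and the diene `[CH2:9]=[CH:7]/[CH:8]=[CH:2]\C1CCC1`. The ring runs through C2, C3, O4, C9, C7 and C8, with the cyclobutyl group on C2 and the ring double bond between C7 and C8. Two bonds break, C2-C3 and C9-O4. C3 leaves with both of its oxygens, and O4-C3 rises to a double bond. In the carbon chain that remains, C2-C8 and C7-C9 each rise to a double bond, while C8-C7 drops to a single bond.

The forecaster judged that the two breaking bonds were very different in character. It reasoned that C9-O4 was the polar one of the pair. Help from the lone pairs of O4 and from growing allylic character at C9 should carry that bond further along, and it should be the shorter of the two stretched bonds. The forecaster expected C2-C3 to stretch further and to be the looser of the pair. The forecaster pictured the cyclobutyl group on C2 easing that break by steadying allylic and partial radical character there. The forecaster expected a barrier below that of an all-carbon cycloreversion. Both bonds should be stretched well past their normal lengths with the fragments still joined, so the forecaster concluded that the transition state would be central.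

Start with the carbon-carbon bond of the ring. The optimised structures have C2-C3 at 1.52 Å at the reactant end of the path and C2-C3 at 1.78 Å at the transition state. The forecast of 2.25 Å for C2-C3 came out 0.47 Å too long.

Then the carbon-oxygen bond of the ring. Here the calculation has C9-O4 at 1.43 Å at the reactant end of the path and C9-O4 at 2.18 Å at the transition state. The forecast of 2.00 Å for C9-O4 came out 0.18 Å too short.

Lengths tell a chemist only part of what is happening to a bond, so bond orders are the next thing to read. The bond orders are of Wiberg's kind, in the IAO basis and the charges are IAO charges, at B3LYP-D3(BJ)/def2-SVP. The two breaking bonds show a C2-C3 bond order of 0.60 at the transition state and a C9-O4 bond order of 0.29. C2-C3 stands at 37% of its change in bond order, and C9-O4 stands at 69% of its change in bond order. On average the two breaking bonds stand at 53% of their change in bond order, and the pair comes with a synchronicity of 0.70 at the transition state. The blind forecast that the transition state would be central holds: this is a central transition state. Along the path C9-O4 changes before C2-C3, and along the path the bonds change in one stage.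

What of the atoms that stay behind in the diene chain? That chain carries a C2-C8 bond order of 1.27 at the transition state, a C7-C9 bond order of 1.49 and a C8-C7 bond order of 1.43. The departing unit has an O4-C3 bond order of 1.52. Its oxygen in the ring carries -0.33 e on O4 at the reactant end of the path and -0.43 e on O4 at the transition state.

Now the energy, which is what anyone planning this reaction wants to see. Energies are given in electronic energy at ωB97M-V/def2-TZVP//B3LYP-D3(BJ)/def2-SVP in the gas phase, unless something else is named, and a barrier is counted from the reactant at its lowest located minimum. For the overall change the calculation has a 1.1 kcal/mol reaction energy in electronic energy between the separate, relaxed molecules of the two sides at ωB97M-V/def2-TZVP//B3LYP-D3(BJ)/def2-SVP in the gas phase. The medium comes next. Going from the gas phase to a conductor-like polarizable continuum model of acetonitrile at B3LYP-D3(BJ)/def2-SVP, in electronic energy, lowers the barrier, counted from the reactant at its lowest located minimum, by 2.2 kcal/mol. Going from the gas phase to a conductor-like polarizable continuum model of toluene at B3LYP-D3(BJ)/def2-SVP, in electronic energy, lowers the barrier, counted from the reactant at its lowest located minimum, by 1.1 kcal/mol. That leaves the height of the climb itself, compared across several functionals. With the saddle point and the minima on both sides kept as optimised at B3LYP-D3(BJ)/def2-SVP, the barrier in electronic energy above the reactant at its lowest located minimum in the gas phase comes to 43.7 kcal/mol at B3LYP-D3(BJ)/def2-SVP, 42.4 kcal/mol at B3LYP-D3(BJ)/6-31G(d), 50.0 kcal/mol at M06-2X/6-311+G(d,p), 47.3 kcal/mol at ωB97X-D/6-311+G(d,p) and 49.8 kcal/mol at ωB97M-V/def2-TZVP. The blind forecast of 33.0 kcal/mol for the barrier in electronic energy above the reactant at its lowest located minimum at ωB97M-V/def2-TZVP//B3LYP-D3(BJ)/def2-SVP in the gas phase came out 16.8 kcal/mol too low.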